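`C/[CH:3]=[CH:4]/[CH2:9][CH2:8]/[CH:5]=[CH:7]/c1ccco1`

I start with the ring of atoms in which the bonds change. At the saddle point the six reacting atoms C3, C4, C9, C8, C5 and C7 form a ring of six, and its shape is a boat.

Now I read the step off the structures. The reactant is `C/[CH:3]=[CH:4]/[CH2:9][CH2:8]/[CH:5]=[CH:7]/c1ccco1`. It is an open chain with two double bonds, C3-C4 and C5-C7, joined through the two methylene carbons C9 and C8. C3 carries a methyl group. C7 carries the furan ring. The product is `C[C@@H:3]([CH:4]=[CH2:9])[C@H:7](c1ccco1)[CH:5]=[CH2:8]`.

What has to happen? C3-C7 forms. C9-C8 breaks. C3-C4 drops to a single bond, and C5-C7 drops to a single bond. C4-C9 rises to a double bond, and C8-C5 rises to a double bond. One bond forms, one bond breaks, four change their order. C3 and C7 become stereocentres, and C9 and C8 end as terminal methylene ends of two vinyl groups.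

The saddle point and the minima on both sides were optimised at B3LYP-D3(BJ)/def2-SVP. Every other level is a single point on those structures.

My questions are these. How high is the barrier at the level of the geometries? How many kilocalories does the number differ by when I go to each of the other levels? And which way?

I need a convention before any energy: unless something else is named, an energy here is an electronic energy at B3LYP-D3(BJ)/def2-SVP in the gas phase, and a barrier is counted from the reactant at its lowest located minimum.

I take the shifts in the order of the names, starting with the same functional name and the other basis set. In the calculation, going from B3LYP-D3(BJ)/def2-SVP to B3LYP/6-31G(d)//B3LYP-D3(BJ)/def2-SVP, in electronic energy in the gas phase, raises the barrier, counted from the reactant at its lowest located minimum, by 6.4 kcal/mol (this shift includes the effect of dropping the dispersion correction).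

Next I keep that basis set and the name now carries the dispersion term. Here going from B3LYP-D3(BJ)/def2-SVP to B3LYP-D3(BJ)/6-31G(d)//B3LYP-D3(BJ)/def2-SVP, in electronic energy in the gas phase, moves the barrier, counted from the reactant at its lowest located minimum, by 0.5 kcal/mol, which counts as about the same.

Then the last level on my list. For it, going from B3LYP-D3(BJ)/def2-SVP to PBE0-D3(BJ)/def2-TZVP//B3LYP-D3(BJ)/def2-SVP, in electronic energy in the gas phase, raises the barrier, counted from the reactant at its lowest located minimum, by 3.7 kcal/mol.

Now the barriers themselves, in the same order. As computed, the barrier in electronic energy above the reactant at its lowest located minimum in the gas phase, always with the saddle point and the minima on both sides as optimised at B3LYP-D3(BJ)/def2-SVP, comes to 40.3 kcal/mol at B3LYP-D3(BJ)/def2-SVP, 46.8 kcal/mol at B3LYP/6-31G(d), 40.8 kcal/mol at B3LYP-D3(BJ)/6-31G(d) and 44.0 kcal/mol at PBE0-D3(BJ)/def2-TZVP.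

The reaction energies get their own paragraph. The geometries' own level gives a reaction energy in electronic energy between the separate, relaxed molecules of the two sides at B3LYP-D3(BJ)/def2-SVP in the gas phase that comes to 9.4 kcal/mol. The next level yields a reaction energy in electronic energy between the separate, relaxed molecules of the two sides at B3LYP/6-31G(d)//B3LYP-D3(BJ)/def2-SVP in the gas phase that comes to 13.4 kcal/mol. With the dispersion term in the name I find a reaction energy in electronic energy between the separate, relaxed molecules of the two sides at B3LYP-D3(BJ)/6-31G(d)//B3LYP-D3(BJ)/def2-SVP in the gas phase that comes to 9.6 kcal/mol. The last level has a reaction energy in electronic energy between the separate, relaxed molecules of the two sides at PBE0-D3(BJ)/def2-TZVP//B3LYP-D3(BJ)/def2-SVP in the gas phase that comes to 9.9 kcal/mol.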